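`O=c1o[cH:2][cH:3][c:1](-c2ccccc2)[cH:7]1.CO[C:5]#[CH:8]>>CO[C:5]1=[CH:8][C@@H:7]2C(=O)O[C@H:2]1[CH:3]=[C:1]2c1ccccc1`

`O=c1o[cH:2][cH:3][c:1](-c2ccccc2)[cH:7]1.FC(F)(F)[C:5]#[CH:8]>>O=C1O[C@H:2]2[CH:3]=[C:1](c3ccccc3)[C@@H:7]1[CH:8]=[C:5]2C(F)(F)F`

One class holds both reactions shown: taken from left to right as drawn, either one is a Diels-Alder reaction of a 2-pyrone with an alkyne.

In the methoxy member and the trifluoromethyl member alike, the left-hand side holds the same pyrone, with a phenyl group on C1, and a terminal alkyne whose triple bond joins C5 and C8, with a hydrogen on C8. The right-hand side of each reaction is a single molecule, a bicyclic lactone, and it keeps every atom of the two molecules on the left.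

Two bonds are new, and they are the same in both reactions: C7-C8 forms and C2-C5 forms. C2 and C7, both ring carbons of the pyrone, become the two bridgehead carbons, each with one hydrogen. No link between two atoms is gone; the other changes are changes of bond type. The triple bond C5-C8 is a double bond on the right-hand side. In the former pyrone ring, C7-C1 drops to a single bond, C3-C2 drops to a single bond, and C1-C3 rises to a double bond.

The one group that is changed is the group on C5: a methoxy group, joined through its oxygen, in the methoxy member, and a trifluoromethyl group, joined through its carbon, in the trifluoromethyl member. On both sides it stands directly on C5, an atom whose bonds change: on the left-hand side C5 is an alkyne carbon, and on the right-hand side it is a ring carbon that holds the new bond to C2 and the double bond to C8.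

Two reaction energies within 1.0 kcal/mol of each other are too close to call; otherwise the more negative one is named as the lower; the structures of reactants and products were optimised once, at B3LYP-D3(BJ)/def2-SVP, and both levels use them; neither the kind of energy nor the medium changes: each number is an electronic reaction energy in the gas phase; either member's reaction energy is a difference between the separate, relaxed molecules of the two sides: right-hand side less left-hand side.

The methoxy member's reaction energy at B3LYP/def2-SVP amounts to -39.9 kcal/mol, the trifluoromethyl member's to -37.2 kcal/mol; the difference comes to 2.7 kcal/mol, and the lower value belongs to the methoxy member.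

At B3LYP-D3(BJ)/def2-SVP, -47.6 kcal/mol is computed as the reaction energy of the methoxy member, -45.3 kcal/mol as that of the trifluoromethyl member: a difference of 2.3 kcal/mol, and the methoxy member lies lower.

On paper, the trifluoromethyl member's reaction forwards and the methoxy member's backwards add up to an exchange, whose energy is the trifluoromethyl member's reaction energy less the methoxy member's.

As the level changes, the methoxy member's reaction energy shifts by -7.7 kcal/mol, the trifluoromethyl member's by -8.1 kcal/mol; the difference was +2.7 kcal/mol and becomes +2.3 kcal/mol: a change of 0.4 kcal/mol.

The count for this class covers 533 pairs built from 315 reactions: this change of level shifts a reaction energy by 8.9 kcal/mol and the difference within a pair by 1.1 kcal/mol, median sizes; in eight pairs out of ten the difference changes by at most 2.3 kcal/mol; ranking is possible at B3LYP/def2-SVP for 419 pairs: at B3LYP-D3(BJ)/def2-SVP the ranking comes out the same in 364, opposite in 4, too close to call in 51; that count includes this pair.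

Looking ahead to the next pair of this class, no correction is applied: the difference at B3LYP/def2-SVP is taken over at B3LYP-D3(BJ)/def2-SVP, and eight times out of ten that misses by 2.3 kcal/mol or less; the lower member stays the lower in 364 of 419 pairs that can be ranked; single reaction energies are shifted at least twice as much, 8.9 kcal/mol against 1.1 kcal/mol in the median; agreement between the two settings is counted; the accuracy of either level is a separate matter.

This pair: a change of 0.4 kcal/mol in the difference, within the 2.3 kcal/mol that covers eight pairs in ten; at B3LYP/def2-SVP as at B3LYP-D3(BJ)/def2-SVP, the lower reaction energy belongs to the methoxy member.

How often such an estimate holds was counted on some computed cases of the class; for further cases it may hold less often.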